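`COC(=O)C[n:5]1[n:2][c:1](C)[o:7][c:9]1=O>>COC(=O)C[N-:5][N+:2]#[C:1]C.O=[C:9]=[O:7]`

`C[c:1]1[n:2][n:5](C(F)(F)F)[c:9](=O)[o:7]1>>C[C:1]#[N+:2][N-:5]C(F)(F)F.O=[C:9]=[O:7]`

The two reactions shown share their class: either one, taken from left to right as drawn, is a loss of carbon dioxide from a 1,3,4-oxadiazol-2(3H)-one to a nitrile imine.

The (methoxycarbonyl)methyl member and the trifluoromethyl member start from the same five-membered ring, closed by N5, N2, C1, O7 and C9, with a methyl group on C1 and a carbonyl oxygen on C9. Each left-hand side is this one ring molecule; each right-hand side is two molecules. One of the two is the open chain C1-N2-N5, drawn with a positive charge on N2 and a negative charge on N5. The other is carbon dioxide, built from C9, O7 and the carbonyl oxygen. In both members C1-O7 breaks and N5-C9 breaks, so the ring opens at two places. C1-N2, a double bond on the left, is a triple bond on the right, and C9-O7 rises to a double bond. The one group that is changed is the group on N5: a methylene carbon carrying the ester group in the (methoxycarbonyl)methyl member, a carbon carrying three fluorine atoms in the trifluoromethyl member. On the left-hand side that group stands on the ring atom N5, one end of the breaking bond N5-C9; on the right-hand side it stands on the same N5, the negatively charged end of the chain.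

The structures of reactants and products were optimised once, at B3LYP-D3(BJ)/def2-SVP, and their harmonic frequencies come from that level too; what is compared throughout is the reaction energy at B3LYP-D3(BJ)/def2-SVP in the gas phase; a difference of 1.0 kcal/mol or less is too close to call; above that, the lower reaction energy is the more negative or less positive one; right-hand side less left-hand side, taken between the separate, relaxed molecules of the two sides: that is either member's reaction energy; each free energy is that of ideal gases at 1 atm and 298.15 K; where one molecule becomes two, vibration is traded for the free motion of a further molecule, and the entropy so gained puts the reaction energy in free energy below the electronic one. In electronic energy, 48.3 kcal/mol is computed as the reaction energy of the (methoxycarbonyl)methyl member, 35.8 kcal/mol as that of the trifluoromethyl member; the difference comes to 12.5 kcal/mol, and the lower value belongs to the trifluoromethyl member. For the reaction energy in free energy the calculation returns 32.6 kcal/mol for the (methoxycarbonyl)methyl member and 19.3 kcal/mol for the trifluoromethyl member, so that the trifluoromethyl member lies 13.3 kcal/mol lower. Subtracting the (methoxycarbonyl)methyl member's reaction energy from the trifluoromethyl member's gives the energy of a formal exchange: the trifluoromethyl member's reaction forwards, the (methoxycarbonyl)methyl member's backwards. The shifts from electronic energy to free energy are -15.7 kcal/mol (the (methoxycarbonyl)methyl member) and -16.5 kcal/mol (the trifluoromethyl member); the difference reads -12.5 kcal/mol in electronic energy and -13.3 kcal/mol in free energy and so changes by 0.8 kcal/mol. For this class the count runs over 86 pairs, which draw on 41 reactions: a reaction energy shifts by 16.4 kcal/mol in the median, a difference by 0.3 kcal/mol (sizes only); eight in ten differences change by 0.7 kcal/mol at most; a lower member can be named in electronic energy in 49 pairs: in free energy the same member is lower in 44, the other in none, and the call is too close in 5; this pair was itself counted. If the pair is a new one of this class, carry the difference in electronic energy over unchanged; eight times out of ten the difference in free energy lies within 0.7 kcal/mol of that; the ranking is kept in 44 of 49 ranked pairs; single reaction energies are shifted at least twice as much, 16.4 kcal/mol against 0.3 kcal/mol in the median; whether the harmonic treatment is right in itself, these counts do not say. Carried over unchanged, this pair's difference would be off by 0.8 kcal/mol, outside the 0.7 kcal/mol allowed; the ranking is the same both times: the trifluoromethyl member lies lower in electronic energy and in free energy.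

How often such an estimate holds was counted on some computed cases of the class; for further cases it may hold less often.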